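`COCC[C:3]1([Cl:5])[N:7]=[N:9]1>>COCC[C:3][Cl:5].[N:7]#[N:9]` and `FC(F)(F)OC[C:3]1([Cl:5])[N:7]=[N:9]1>>FC(F)(F)OC[C:3][Cl:5].[N:7]#[N:9]`. Taken from left to right as drawn, the one reaction is a loss of dinitrogen from a diazirine to a carbene and so is the other.

Note to self, starting with what the two share. Each left-hand side is a single molecule: a three-membered ring of one carbon and two nitrogens, with a chlorine and a methylene on the ring carbon. Each right-hand side is two separate molecules: dinitrogen and an open-chain carbene. The labels run alike in both reactions. On the left, C3 is the ring carbon, N7 and N9 are the ring nitrogens, and Cl5 is on C3. C3-N7 and C3-N9 break, so the ring is gone and N7 and N9 make up a molecule of their own. N7-N9 is drawn double on the left and triple on the right. No new bond joins two atoms that were apart. On the right, C3 has two neighbours, Cl5 and the methylene carbon.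

Now the one change. The methoxymethyl member has a methoxymethyl group on that methylene; the trifluoromethoxy member has a trifluoromethoxy group there. In neither member is the group on C3 or on a nitrogen: the methylene stands between it and C3, on the left and on the right alike.

Reaction energies are ranked with their signs, the more negative being the lower, and not ranked at 1.0 kcal/mol or less apart; the four numbers rest on the structures optimised in the gas phase; what is compared throughout is the electronic reaction energy at B3LYP-D3(BJ)/def2-SVP; one definition serves both members: right-hand side less left-hand side, taken between the separate, relaxed molecules of the two sides.

The methoxymethyl member has a reaction energy of 14.0 kcal/mol in the gas phase, the trifluoromethoxy member one of 11.7 kcal/mol, so that the trifluoromethoxy member lies 2.3 kcal/mol lower.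

In a conductor-like polarizable continuum model of toluene the methoxymethyl member shows a reaction energy of 12.8 kcal/mol, the trifluoromethoxy member one of 10.5 kcal/mol; the trifluoromethoxy member's reaction energy is the lower of the two, by 2.3 kcal/mol.

The trifluoromethoxy member's reaction energy less the methoxymethyl member's equals the energy of an exchange on paper, in which the trifluoromethoxy member's reaction runs forwards and the methoxymethyl member's backwards.

The methoxymethyl member's reaction energy shifts by -1.2 kcal/mol between the gas phase and the conductor-like model of toluene; the trifluoromethoxy member's shifts by -1.2 kcal/mol; the difference is -2.3 kcal/mol both times: unchanged to the tenth.

In this class, where 75 pairs of 57 reactions are counted, a reaction energy shifts by 0.9 kcal/mol in the median, a difference by 0.1 kcal/mol (sizes only); eight in ten differences change by 0.3 kcal/mol at most; 55 pairs can be ranked in the gas phase, and in the conductor-like model of toluene the ranking is unchanged in 54, reversed in none and lost, as too close, in 1; that count includes this pair.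

If the pair is a new one of this class, no correction is applied: the difference in the gas phase is taken over in the conductor-like model of toluene, and eight times out of ten that misses by 0.3 kcal/mol or less; the lower member stays the lower in 54 of 55 pairs that can be ranked; single reaction energies are shifted at least twice as much, 0.9 kcal/mol against 0.1 kcal/mol in the median; what is measured is the change of medium, not the error of the continuum model.

In this pair the difference is the same to the tenth at both settings, within the rule's 0.3 kcal/mol; the ranking is the same both times: the trifluoromethoxy member lies lower in the gas phase and in the conductor-like model of toluene.

How often such an estimate holds was counted on some computed cases of the class; for further cases it may hold less often.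

With the geometries unchanged, a better level, ωB97M-V/def2-TZVP, gives gas-phase reaction energies of +8.3 kcal/mol for the methoxymethyl member and +5.5 kcal/mol for the trifluoromethoxy member.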